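Bonds to make and break in `C=C(O)[C:4]1=[CH:3][CH:9](N)[CH2:6]1>>C=C(O)[C:4](/[CH:3]=[CH:9]/N)=[CH2:6]`: C9-C6 breaks, and no bond forms between atoms that were unconnected. Steps of two public data sets, computed anew, with the same pattern of forming, breaking and order-changing bonds between the same elements make up its class. Everything else is a change of order along the same carbon skeleton: C9-C3 rises to a double bond, C4-C3 drops to a single bond, and C6-C4 rises to a double bond.

The reactant is a neutral cyclobutene. Its four ring carbons are C4, C3, C9 and C6, and the one ring double bond is drawn between C4 and C3. C3 carries a single hydrogen and no substituent. C9 carries one hydrogen and the amino group. C6 is the ring methylene, with two hydrogens, bonded to both C4 and C9. The bond that has to break therefore joins the amino-bearing carbon to the methylene carbon. C4 holds the only other substituent, an enol unit: its hydroxyl-bearing carbon is bonded directly to C4, and that carbon is double-bonded to a terminal methylene. The oxygen, the nitrogen and the two enol carbons have no labels, and the enol unit is drawn the same on both sides. No hydrogen changes its carbon, so the two structures are isomers.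

At the saddle point the reacting atoms C4, C3, C9 and C6 form a ring of four atoms.

The product is an open chain with no ring. C6 is now a terminal methylene double-bonded to C4, and C9 bears the amino group on its new double bond to C3. As drawn, the amino group and C4 stand trans across that bond.

The geometries come from B3LYP-D3(BJ)/def2-SVP; the barriers, electronic energies in the gas phase, count from the minimum at the reactant end of the path. The barrier of this step: 21.6 kcal/mol at B3LYP/def2-SVP; 21.2 kcal/mol at B3LYP-D3(BJ)/def2-SVP; the move, -0.4 kcal/mol. The class's own record, 40 steps computed alike: a median move of -0.4 kcal/mol, eight of ten from -0.7 kcal/mol to -0.1 kcal/mol: this step lies inside that span. The barrier at B3LYP/def2-SVP with the class's median added came within 0.3 kcal/mol of the barrier at B3LYP-D3(BJ)/def2-SVP in eight of ten or more of these steps: allow for as much on a next step of the class. For this step the sum is 21.2 kcal/mol and the barrier at B3LYP-D3(BJ)/def2-SVP 21.2 kcal/mol: 0.0 kcal/mol apart, within the allowance; without the median added the miss is 0.4 kcal/mol; this step is itself among the 40 steps counted.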